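`CC(=O)/[CH:1]=[N+:3](/C)[O-:4].N#CC[CH:7]=[CH2:8]>>CC(=O)[C@@H:1]1[N:3](C)[O:4][C@@H:7](CC#N)[CH2:8]1`

`CC(=O)/[CH:1]=[N+:3](/C)[O-:4].C[Se][CH:7]=[CH2:8]>>C[Se][C@H:7]1[O:4][N:3](C)[C@H:1](C(C)=O)[CH2:8]1`

The two reactions shown share their class: either one, taken from left to right as drawn, is a 1,3-dipolar cycloaddition of a nitrone to an alkene.

The single change between the two structures is the group on C7: cyanomethyl in the cyanomethyl member, methylseleno in the methylseleno member. On the left-hand side of each reaction stand two molecules. One is the same nitrone in both, with the double bond C1-N3, a positive formal charge on N3, a negative one on O4, a methyl group on N3 and an acetyl group on C1. The other is a terminal alkene with the double bond C7-C8, in which C8 is the methylene end. On the right-hand side of each stands one molecule, built on a five-membered ring of C1, N3, O4, C7 and C8. Two bonds form in both reactions: C1-C8 and O4-C7. C1-N3 drops to a single bond, C8-C7 drops to a single bond, and the two formal charges are gone. The changed group stands on C7 on both sides, and C7 is an atom whose bonds change: an alkene carbon on the left, a ring carbon bonded to O4 on the right. In the cyanomethyl member a methylene carbon links C7 to the cyano group, which lies one atom further off; in the methylseleno member selenium is bonded directly to C7 and carries a methyl group.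

Lower means further towards the negative; at 1.0 kcal/mol or less apart, two reaction energies are too close to call; either member's reaction energy is a difference between the separate, relaxed molecules of the two sides: right-hand side less left-hand side; the structures of reactants and products were optimised once, at B3LYP-D3(BJ)/def2-SVP, and their harmonic frequencies come from that level too; the level B3LYP-D3(BJ)/def2-SVP and the gas phase are common to the four reaction energies; the conditions behind a free energy are an ideal gas at 1 atm for each molecule, and 298.15 K; where two molecules become one, the free motion of two is traded for vibration in one, and the entropy so lost puts the reaction energy in free energy above the electronic one.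

In electronic energy, -30.3 kcal/mol is computed as the reaction energy of the cyanomethyl member, -28.9 kcal/mol as that of the methylseleno member: a difference of 1.4 kcal/mol, and the cyanomethyl member lies lower.

In free energy the reaction energy of the cyanomethyl member is -13.3 kcal/mol and that of the methylseleno member -12.5 kcal/mol; the two differ by 0.8 kcal/mol: too close to call.

Run the methylseleno member's reaction forwards and the cyanomethyl member's backwards, on paper: the energy of that exchange is the methylseleno member's reaction energy less the cyanomethyl member's.

Between electronic energy and free energy the shifts in reaction energy are +17.0 kcal/mol for the cyanomethyl member, +16.4 kcal/mol for the methylseleno member; the difference reads +1.4 kcal/mol in electronic energy and +0.8 kcal/mol in free energy and so changes by 0.6 kcal/mol.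

In this class, where 542 pairs of 654 reactions are counted, by size, reaction energies shift by 17.4 kcal/mol in the median and differences change by 0.5 kcal/mol; eight in ten differences change by no more than 1.0 kcal/mol; 389 pairs can be ranked in electronic energy, and in free energy the ranking is unchanged in 361, reversed in none and lost, as too close, in 28; this pair was itself counted for the class.

If a further pair from the class is to be judged, the difference in electronic energy is kept as the estimate in free energy, with 1.0 kcal/mol either way covering eight cases out of ten; of the 389 ranked pairs the ranking survives in 361; one reaction energy alone shifts by 17.4 kcal/mol in the median, at least double the 0.5 kcal/mol of a difference; the accuracy of the harmonic treatment is not what these counts test.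

For this pair the rule is off by 0.6 kcal/mol, a miss within the 1.0 kcal/mol that covers eight pairs in ten; and a ranking is possible in electronic energy (the cyanomethyl member lower) but not in free energy.

How often such an estimate holds was counted on some computed cases of the class; for further cases it may hold less often.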